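`[H]/N=[C:9](/N)[O:4]N.C[CH:8]=[CH2:1]`

Two bonds have to be made in this step, C8-C9 and C1-O4, and one has to be broken, C9-O4: `[H]/N=[C:9](/N)[O:4]N.C[CH:8]=[CH2:1]>>[H]/N=[C:9](/N)[C@@H:8](C)[CH2:1][O:4]N`. In this step a carbon-carbon bond forms, a carbon-oxygen bond forms, a carbon-oxygen bond breaks and a carbon-carbon double bond becomes a single bond; the steps of its class, steps that start from two molecules, taken from a public data set and computed anew, all share this pattern of bonds between the same elements. The class takes in which changing bonds share an atom and leaves out all else in a structure; in size the members go up to 10 non-hydrogen atoms. One partner, `[H]/N=[C:9](/N)[O:4]N`, is built around C9, a carbon that carries three groups: an imino group on its double bond, an amino group, and O4 on a single bond. O4 in turn bears a further amino group through a nitrogen-oxygen bond. The other partner is propene, `[CH2:1]=[CH:8]C`, with its double bond between C8 and C1. C8 is the inner alkene carbon and bears the methyl group and one hydrogen, while C1 is the methylene end with two hydrogens. Neither partner carries a ring or a formal charge as drawn. At the saddle point the reacting atoms form a ring of four atoms, running C9, C8, C1, O4. In the product, `[H]/N=[C:9](/N)[C@@H:8](C)[CH2:1][O:4]N`, C9 is bonded to C8 in place of O4, which makes it an open-chain amidine. C8 is now a stereocentre, drawn in one configuration, with hydrogen, the methyl group, C9 and C1 around it. C1 is a methylene group bonded to O4, and C8-C1 drops to a single bond. Geometries from B3LYP-D3(BJ)/def2-SVP; on them electronic energies in the gas phase, barriers from the separated molecules. At M06-2X/def2-TZVP this step's barrier is 67.9 kcal/mol, at ωB97M-V/def2-TZVP 66.3 kcal/mol: a move by -1.6 kcal/mol. Among the 179 steps of its class computed alike the median move is -2.8 kcal/mol; between -4.1 kcal/mol and -1.7 kcal/mol lie eight of ten: this step lies over the upper end of that span. For a next step of this class computed alike: add the class's median to the barrier at M06-2X/def2-TZVP and allow for 1.3 kcal/mol: in eight of ten or more of these steps the sum lay that near the barrier at ωB97M-V/def2-TZVP. On this step itself the barrier at M06-2X/def2-TZVP lies 1.6 kcal/mol from the one at ωB97M-V/def2-TZVP; the median added brings it to 65.1 kcal/mol, 1.2 kcal/mol away: within the allowance; the allowance is the longer of the span's two sides from the median, so a step beyond the end nearer the median can still lie within the allowance. This step is one of the 179 steps counted.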